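Look at the reactant with me, `O/N=C1/C[CH2:1][C@H:3]1[OH:9]`, and see what sits on the reacting atoms. You have a ring of four carbons. One ring carbon carries the oxime group. The ring carbon beside it is C3, and C3 bears the hydroxyl group made of O9 and H9. C1 is a ring methylene joined to C3 on the other side. Now the product, `O/N=C(/C[CH3:1])[CH:3]=[O:9]`. What must happen to get there? C1-C3 breaks, and the carbon ring is gone. O9-H9 breaks. C1-H9 forms, so the old methylene becomes the methyl end of an ethyl group. C3-O9 rises to a double bond, which leaves C3 as an aldehyde carbon next to the oxime carbon. The reacting atoms H9, O9, C3 and C1 form a ring of four atoms at the transition state.

What would you say from the structures alone? A forecaster tried this without any number. The forecaster reasoned that a hydrogen transfer through so tight a cycle should cost a great deal. It reasoned that the opening of the carbon ring should help. It thought that the neighbouring oxime group could stabilise what develops at C3, and that the growing carbonyl should weaken the ring bond. The forecaster concluded that the barrier should lie below the usual run of unassisted shifts of this kind. On the sequence, the forecaster pictured the ring bond stretching first with the hydrogen still on oxygen. It expected O9-H9 to lengthen before C1 had captured H9. The forecaster inferred that the transition state should come late, with the carbon ring already opened. It expected the motion to look like two stages, ring cleavage and then hydrogen delivery, over a single saddle point.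

Now walk the path from the reactant end. Two conventions come with us: the level is B3LYP-D3(BJ)/def2-SVP in the gas phase and the energies are given in electronic energy, unless something else is named; a barrier is counted from the minimum at the reactant end of the path. Also, bond orders are Wiberg bond orders in the IAO basis.

Where do the atoms stand at the start of the stretch? Watch where H9 sits between O9 and C1, and how long the ring bond is: 3% into the stretch of the path in which the bonds change, the electronic energy at B3LYP-D3(BJ)/def2-SVP in the gas phase stands at 47.0 kcal/mol above the minimum at the reactant end of the path; C1-H9 is 1.97 Å long (bond order 0.02), O9-H9 is 0.99 Å long (0.76), C1-C3 is 1.91 Å long (0.87).

How high is the top? The path passes over a barrier of 81.0 kcal/mol in electronic energy above the minimum at the reactant end of the path at B3LYP-D3(BJ)/def2-SVP in the gas phase. A second level, applied to the same geometry, yields a barrier of 82.6 kcal/mol in electronic energy above the minimum at the reactant end of the path at ωB97M-V/def2-TZVP//B3LYP-D3(BJ)/def2-SVP in the gas phase. On the height, the blind forecast of 50.0 kcal/mol for the barrier in electronic energy above the minimum at the reactant end of the path at B3LYP-D3(BJ)/def2-SVP in the gas phase lies 31.0 kcal/mol under the calculated value.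

And where along the stretch is that top? In the calculation, the transition state comes at 32% of the stretch of the path in which the bonds change. The blind forecast that the transition state would be late does not hold: judged by how far the bond changes have come, the transition state is central.

Move on past the saddle point and ask again to which atom H9 belongs and what remains of the ring bond: 48% into the stretch of the path in which the bonds change, the electronic energy at B3LYP-D3(BJ)/def2-SVP in the gas phase stands at 67.4 kcal/mol above the minimum at the reactant end of the path; C1-H9 is 1.23 Å long (bond order 0.53), O9-H9 is 1.56 Å long (0.04), C1-C3 is 1.99 Å long (0.22).

Do the bonds change in separate phases? As for the shape of the path, the blind forecast that the path would run in two stages does not hold: along the path the bonds change in one stage.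

That leaves the two bonds to H9. The forecast that O9-H9 would change before C1-H9 along the path has the numbers leaning in its favour: they put O9-H9 ahead, though not by enough on every measure for a firm call.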